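The ring in which the bonds change at the saddle point of `[H]/[N:7]=[CH:2]/OC.C[CH:3](N)[NH2:6]>>[H]/[N:6]=[C:3](\C)N.CO[CH2:2][NH2:7]` has six atoms: C3, H3, C2, N7, H6 and N6. The left side holds two molecules. One partner has C2, which bears a hydrogen and a methoxy group and is double-bonded to N7. The other partner has C3, which bears a methyl group, an amino group, H3 and the nitrogen N6, and N6 carries H6. Across the step, H3 passes from C3 to C2, and H6 passes from N6 to N7. C3-H3 and N6-H6 break, while H3-C2 and H6-N7 form. C2-N7 drops to a single bond, and C3-N6 rises to a double bond. The methoxy group, the methyl group and the amino group stay where they are drawn.

The saddle point and the minima on both sides were optimised at B3LYP-D3(BJ)/def2-SVP in the gas phase. Every other level named below is a single point on those geometries. How high is the barrier to this transfer of two hydrogens at each level? How far apart do the numbers stand? And what energy separates the two sides of the equation?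

As the convention for all that comes next, barriers are counted from the separated molecules; unless something else is named they are given in electronic energy, in the gas phase, at B3LYP-D3(BJ)/def2-SVP. The optimised structures give a barrier of 35.4 kcal/mol in electronic energy above the separated molecules at B3LYP-D3(BJ)/def2-SVP in the gas phase. The first single point gives a barrier of 40.9 kcal/mol in electronic energy above the separated molecules at B3LYP/def2-SVP//B3LYP-D3(BJ)/def2-SVP in the gas phase. The second brings a barrier of 44.1 kcal/mol in electronic energy above the separated molecules at M06-2X/def2-TZVP//B3LYP-D3(BJ)/def2-SVP in the gas phase. The third comes to a barrier of 44.7 kcal/mol in electronic energy above the separated molecules at ωB97M-V/def2-TZVP//B3LYP-D3(BJ)/def2-SVP in the gas phase.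

Now the two sides of the equation. The optimised structures give a -3.3 kcal/mol reaction energy in electronic energy between the separate, relaxed molecules of the two sides at B3LYP-D3(BJ)/def2-SVP in the gas phase. The first single point gives a -3.9 kcal/mol reaction energy in electronic energy between the separate, relaxed molecules of the two sides at B3LYP/def2-SVP//B3LYP-D3(BJ)/def2-SVP in the gas phase. The second brings a -2.8 kcal/mol reaction energy in electronic energy between the separate, relaxed molecules of the two sides at M06-2X/def2-TZVP//B3LYP-D3(BJ)/def2-SVP in the gas phase. The third comes to a -2.9 kcal/mol reaction energy in electronic energy between the separate, relaxed molecules of the two sides at ωB97M-V/def2-TZVP//B3LYP-D3(BJ)/def2-SVP in the gas phase.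

What separates the barriers, level by level? The dispersion term has a number of its own: at B3LYP-D3(BJ)/def2-SVP, in electronic energy, the D3(BJ) dispersion term lowers the barrier, counted from the separated molecules, by 5.5 kcal/mol. Next in the same order, set against B3LYP-D3(BJ)/def2-SVP, M06-2X/def2-TZVP//B3LYP-D3(BJ)/def2-SVP raises the barrier, counted from the separated molecules, by 8.7 kcal/mol, both in electronic energy in the gas phase. The remaining single point completes the account: set against B3LYP-D3(BJ)/def2-SVP, ωB97M-V/def2-TZVP//B3LYP-D3(BJ)/def2-SVP raises the barrier, counted from the separated molecules, by 9.3 kcal/mol, both in electronic energy in the gas phase.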